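`c1ccc(C/[C:5](=[O+:8]/[O-:2])[CH2:6]c2ccccn2)nc1`

Start with the bonds to be made and broken, H6-O2 to be made and H6-C6 to be broken, in the reaction as drawn: `c1ccc(C/[C:5](=[O+:8]/[O-:2])[CH2:6]c2ccccn2)nc1>>c1ccc(C/[C:5]([O:8][OH:2])=[CH:6]\c2ccccn2)nc1`.

The step drawn here, read from left to right, is a 1,4-shift of a hydrogen from the syn alkyl group of a carbonyl oxide to its end oxygen.

What do you have on the left? A carbonyl oxide, with C5 double-bonded to O8 and O8 single-bonded to O2; O8 bears the formal plus charge and O2 the formal minus charge. What sits on C5 besides O8? Two methylene carbons, C6 and an unlabelled one, and each of them carries a pyridine ring, joined through the ring carbon next to the nitrogen. As drawn, O2 stands on the side of C6 across the carbon-oxygen double bond, and the unlabelled methylene stands opposite. Which hydrogen is in play? H6, one of the two on C6. On the right you have a hydroperoxide, with the former H6 on O2, and neither oxygen carries a formal charge. C5-O8 drops to a single bond. C6-C5 rises to a double bond. What is left on C6? One hydrogen and its pyridine ring. Across the new double bond, the drawing puts that ring cis to the unlabelled methylene and trans to O8.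

Nothing was optimised in a solvent model: the gas-phase geometries are kept, and the energy in such a model is computed on them as they are; the level is B3LYP-D3(BJ)/def2-SVP throughout, and the kind of energy is electronic; barriers are heights above the reactant at its lowest located minimum. From the gas phase to a conductor-like polarizable continuum model of toluene this step's barrier goes from 15.4 kcal/mol to 16.3 kcal/mol; that makes a shift of +0.9 kcal/mol. Among the steps counted for the class, 62 in all, this change of medium moves the barrier by +1.0 kcal/mol in the median; +0.5 kcal/mol to +1.6 kcal/mol covers eight of ten steps; this step is one of the counted; it lies within that span. If a further step of this class is in question, the barrier in the gas phase plus 1.0 kcal/mol serves as the estimate of the one in the conductor-like model of toluene; the margin that goes with the estimate is 0.6 kcal/mol, the farthest that the span runs from its median; the margin speaks of the shift alone and leaves open whether the continuum model is right; at 0.6 kcal/mol the margin is over half of the median's 1.0 kcal/mol: the rule says which way the barrier shifts rather than how far. On the present step 15.4 kcal/mol plus 1.0 kcal/mol comes out at 16.4 kcal/mol, while the conductor-like model of toluene gives 16.3 kcal/mol; the gap, 0.1 kcal/mol, lies inside the margin; without the 1.0 kcal/mol of the rule the gap is 0.9 kcal/mol.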